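`CC(C)(C)[N+:6](=[CH2:9])[O-:2].CO[C:5]#[CH:8]`

The forecaster thought at once of a ring closure in which both new bonds would form through a single transition state. The structures as drawn allow that reading. One molecule offers a chain of three atoms, O2, N6 and C9, with a formal negative charge on O2 and a formal positive charge on N6. The other offers the two carbons of a triple bond, C5 and C8, with a methoxy group on C5 and a hydrogen on C8. In the product C9-C5 is a new bond and O2-C8 is a new bond, so a ring of five atoms closes.

What would the orientation do to the barrier? The forecaster reasoned that the methoxy group would push electron density toward C8 and leave C5 the poorer carbon. It reasoned that O2 would be the nucleophilic end of the three-atom chain and C9 the electrophilic end. The forecaster concluded that this orientation would set like against like, so it expected a barrier above that of a well-paired addition. The forecaster argued that the linear alkyne would have to bend on the way, which should add to the cost. The forecaster assumed that the tert-butyl group on N6 would change little.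

How would the two new bonds look at the saddle point? The forecaster expected the two bonds to develop at like rates, since it judged the polar pairing to be poor. It expected both distances to be stretched against their product values, so the transition state should sit midway between the two ends, which is to say central.

Now the names that the calculation uses: partner A is `[CH2:9]=[N+:6]([O-:2])C(C)(C)C`, which bears O2, N6 and C9, and partner B is `[CH:8]#[C:5]OC`, which bears C5 and C8. As for the course of the reaction, the path runs in one stage.

Geometry is the next question. The optimised saddle point has C9-C5 at 2.10 Å at the transition state, and at the far end of the path stands C9-C5 at 1.50 Å at the product end of the path. The blind forecast of 2.20 Å for C9-C5 at the transition state was 0.10 Å too long, which counts as a hit.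

The carbon-oxygen contact is asked about next. Here the saddle point shows O2-C8 at 2.26 Å, to be set beside O2-C8 at 1.37 Å at the product end of the path. On this second distance, the blind forecast of 2.30 Å for O2-C8 at the transition state was 0.04 Å too long, which counts as a hit.

How much bonding do these distances carry? A convention is needed for that: the bond orders are of Wiberg's kind, in the IAO basis and the charges are IAO charges, at B3LYP-D3(BJ)/def2-SVP. In the bonds that are being made, the bond order of O2-C8 at the transition state, 0.28, is smaller than that of C9-C5, 0.36. The bonds that are already there stand at a bond order of 1.39 for C9-N6 at the transition state, a bond order of 2.39 for C5-C8 and a bond order of 1.27 for N6-O2. Measured against the whole change, C9-C5 has made 36% of its change in bond order, and O2-C8 has made 26% of its change in bond order. Across the pair, on average the two forming bonds stand at 31% of their change in bond order. Where that places the saddle point along the path: the blind forecast that the transition state would be central does not hold: the saddle point is early.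

Does charge pass between the two molecules? By the computed charges, partner A has given up 0.07 e of charge at the transition state, and partner B has taken up 0.07 e of charge at the transition state.

What does it cost to bring the two into shape? Energies need their own convention, and the level is ωB97X-D/def2-TZVP//B3LYP-D3(BJ)/def2-SVP in the gas phase and the energies are given in free energy (harmonic, 1 M), unless something else is named; a barrier is counted from the complex of the two partners. Between the two costs of bending, the electronic distortion energy of partner A at B3LYP-D3(BJ)/def2-SVP in the gas phase, 10.7 kcal/mol, and that of partner B, 11.2 kcal/mol, are about the same. Against these costs the calculation sets an electronic interaction energy of -13.2 kcal/mol between the two distorted partners at the transition state at B3LYP-D3(BJ)/def2-SVP in the gas phase.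

What lies at the end of the path? The ring closure comes with a reaction energy of -38.6 kcal/mol in free energy (harmonic, 1 M) between the minima at the two ends of the path at ωB97X-D/def2-TZVP//B3LYP-D3(BJ)/def2-SVP in the gas phase.

The remaining question is the height of the climb. For the free-energy barrier the calculation gives several values, one for each functional: with the saddle point and the minima on both sides kept as optimised at B3LYP-D3(BJ)/def2-SVP, the barrier in free energy (harmonic, 1 M) above the complex of the two partners in the gas phase comes to 19.9 kcal/mol at B3LYP-D3(BJ)/def2-SVP, 22.2 kcal/mol at B3LYP/6-31G(d), 23.2 kcal/mol at M06-2X/6-311+G(d,p), 18.4 kcal/mol at PBE0-D3(BJ)/def2-SVP and 24.7 kcal/mol at ωB97X-D/def2-TZVP. The blind forecast of 27.0 kcal/mol for the barrier in free energy (harmonic, 1 M) above the complex of the two partners at ωB97X-D/def2-TZVP//B3LYP-D3(BJ)/def2-SVP in the gas phase was 2.3 kcal/mol too high.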